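What sits where, as drawn: `C[C:4](=[CH2:8])[CH2:7][O:2][S@@:3](=O)c1ccccc1F>>C[C:4]([CH2:8][S:3](=O)(c1ccccc1F)=[O:2])=[CH2:7]`. The step drawn here, read from left to right, is a [2,3] rearrangement of an allyl sulfinate to an allyl sulfone. On the left, C7 is a methylene joined to O2 and to C4. C4 carries a methyl group and is double-bonded to C8, a terminal methylene. O2 links C7 to S3, a stereocentre as drawn, which also holds a doubly bonded oxygen and a benzene ring with fluorine ortho to the sulfur. The C7-O2 bond breaks and the C8-S3 bond forms, so sulfur takes up the other end of the allyl unit from the one that held oxygen. C8-C4 drops to a single bond, C4-C7 rises to a double bond and O2-S3 rises to a double bond. At the saddle point the reacting atoms C8, C4, C7, O2 and S3 form a ring of five atoms. What is new in the product is the sulfone: S3 now bears C8, the aryl ring and two doubly bonded oxygens, and C7 is the terminal methylene of the alkene. Barriers from the reactant at its lowest located minimum, in electronic energy, in the gas phase, on geometries optimised at B3LYP-D3(BJ)/def2-SVP. From M06-2X/def2-TZVP to ωB97M-V/def2-TZVP this step's barrier goes from 40.7 kcal/mol to 38.9 kcal/mol: by -1.8 kcal/mol. In its class, 98 steps computed alike, the same change comes to -1.5 kcal/mol in the median and to between -1.9 kcal/mol and -1.1 kcal/mol in eight of ten: this step lies inside that span. The ωB97M-V/def2-TZVP barrier of a next step computed alike is estimated from its M06-2X/def2-TZVP barrier by adding the class's median, and 0.4 kcal/mol is the allowance: the sum lay that near in eight of ten or more of the steps counted. Taken as it is, this step's barrier at M06-2X/def2-TZVP misses the one at ωB97M-V/def2-TZVP by 1.8 kcal/mol; once the median is added the distance is 0.3 kcal/mol (the sum: 39.2 kcal/mol): within the allowance. This step does not belong to the 98 steps counted.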